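The question is how high the barrier of the step `Fc1c(F)c(F)c(-c2ccc[n:1]c2)c(F)c1F.[CH2:5]1[O:9][O:8]1>>Fc1c(F)c(F)c(-c2ccc[n+:1]([O-:9])c2)c(F)c1F.[CH2:5]=[O:8]` lies, how long its changing bonds are at the transition state and where on the path that transition state stands. The forecaster could see the structures and the bonds that change, along with the level and the medium; it could see no number of the calculation.

As drawn, from left to right, this step is an oxidation of a pyridine at nitrogen to its N-oxide by a dioxirane. Partner A is `Fc1c(F)c(F)c(-c2ccc[n:1]c2)c(F)c1F`, which bears N1, and partner B is `[CH2:5]1[O:9][O:8]1`, which bears C5, O8 and O9. Partner B is a three-membered ring of C5, O8 and O9. Partner A is a pyridine with the pentafluorophenyl group on a ring carbon that is separated from N1 by one ring carbon. N1-O9 forms. O9-O8 breaks and O9-C5 breaks. O8 stays on C5, and O8-C5 rises to a double bond.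

The forecaster pictured the lone pair on N1 attacking O9 along the axis of the O9-O8 bond. It reasoned that a weak peroxide bond would be exchanged for a strong carbon-oxygen double bond and a dative nitrogen-oxygen bond. The forecaster concluded that the step would be strongly exergonic and that the transition state should be early. The forecaster expected N1-O9 to be still long at that point and O9-O8 to be stretched from its ring value. For the barrier, the forecaster argued that the pentafluorophenyl group would make N1 a poorer nucleophile and push the barrier up. It reasoned that the parent dioxirane should be a slightly more electrophilic oxidant, which would partly compensate. The forecaster assumed that two molecules combining into one would add a loss of entropy on top of the electronic barrier.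

The calculation begins with the intact ring, which has an O9-O8 distance of 1.49 Å at the reactant end of the path and an O9-C5 distance of 1.38 Å. The saddle point has an N1-O9 distance of 1.76 Å at the transition state. The forecast of 2.05 Å for N1-O9 is 0.29 Å longer than the calculated value. The peroxide bond stands at an O9-O8 distance of 1.95 Å. The forecast of 1.82 Å for O9-O8 is 0.13 Å shorter than the calculated value and counts as a hit. The remaining ring bond shows an O9-C5 distance of 1.46 Å, and the path ends with an N1-O9 distance of 1.27 Å at the product end of the path.

How far has each bond come? Bond orders are Wiberg bond orders in the IAO basis and charges are IAO charges, at B3LYP-D3(BJ)/def2-SVP. The optimised saddle point has an N1-O9 bond order of 0.52 at the transition state, an O9-O8 bond order of 0.43 and an O9-C5 bond order of 0.82. N1-O9 has made 41% of its change in bond order, while O9-O8 has made 57% of its change in bond order. O9-C5 has made 15% of its change in bond order. On average the three forming and breaking bonds stand at 38% of their change in bond order. The blind forecast that the transition state would be early holds: the transition state is early. Along the path O9-O8 changes before O9-C5, and the path has a single stage.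

Next comes the charge. Across the two molecules, partner A has given up 0.48 e of charge at the transition state, and partner B has taken up 0.48 e of charge at the transition state. On the nitrogen, the calculation has N1 with a charge of -0.28 e at the reactant end of the path and N1 with a charge of 0.00 e at the transition state.

The energies remain. For these, the setting, unless another is named: free energy (harmonic, 1 atm), ωB97M-V/def2-TZVP//B3LYP-D3(BJ)/def2-SVP, the gas phase, with a barrier measured from the separated molecules. The 1.6 kcal/mol of electronic energy to distort partner A, the 33.9 kcal/mol of electronic energy to distort partner B and the electronic interaction energy of -24.0 kcal/mol between them add up to the barrier of 11.5 kcal/mol in electronic energy above the separated molecules at B3LYP-D3(BJ)/def2-SVP in the gas phase. The step as drawn has a -26.9 kcal/mol reaction energy between the separate, relaxed molecules of the two sides, in free energy (harmonic, 1 atm) at ωB97M-V/def2-TZVP//B3LYP-D3(BJ)/def2-SVP in the gas phase. The transfer of O9 to N1 faces a barrier that comes to 32.5 kcal/mol above the separated molecules, in free energy (harmonic, 1 atm) at ωB97M-V/def2-TZVP//B3LYP-D3(BJ)/def2-SVP in the gas phase. The blind forecast of 23.0 kcal/mol for the barrier in free energy (harmonic, 1 atm) above the separated molecules at ωB97M-V/def2-TZVP//B3LYP-D3(BJ)/def2-SVP in the gas phase lies 9.5 kcal/mol under the calculated value.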